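`C[C@H:2]1[CH:7]=[C:3](c2ncco2)[CH2:4][C:8](=O)[O:5]1`

The lactone ring of the reactant has six members. A methyl group sits on C2, the carbon bearing the ring oxygen O5; an oxazole ring sits on C3, which carries the drawn double bond to C7; the methylene C4 links C3 to the carbonyl carbon C8. The step as drawn is `C[C@H:2]1[CH:7]=[C:3](c2ncco2)[CH2:4][C:8](=O)[O:5]1>>C/[CH:2]=[CH:7]/[C:3](c1ncco1)=[CH2:4].O=[C:8]=[O:5]`. The step drawn here, read from left to right, is a retro-hetero-Diels-Alder loss of carbon dioxide from a 3,6-dihydro-2-pyranone to a diene. Reading across the arrow, C4-C8 breaks and C2-O5 breaks, C3-C7 drops to a single bond, and C4-C3, C7-C2 and O5-C8 each gain double-bond character.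

The forecaster reasoned that extrusions of carbon dioxide from such lactones need heating. The forecaster expected the methyl group and the conjugation with the oxazole ring to lower the barrier relative to the parent. The forecaster expected a moderately exothermic step, since carbon dioxide formation should compensate for the lost ester stabilisation and ring bonds. The gain should be partial, since one carbon-oxygen single bond and one carbon-carbon bond would be traded for one pi bond of carbon dioxide and extended conjugation.

The level is ωB97M-V/def2-TZVP//B3LYP-D3(BJ)/def2-SVP in the gas phase and the energies are given in electronic energy, unless something else is named; a barrier is counted from the reactant at its lowest located minimum. For the saddle point of this step the calculation gives a 41.6 kcal/mol barrier in electronic energy above the reactant at its lowest located minimum at ωB97M-V/def2-TZVP//B3LYP-D3(BJ)/def2-SVP in the gas phase. The blind forecast of 33.0 kcal/mol for the barrier in electronic energy above the reactant at its lowest located minimum at ωB97M-V/def2-TZVP//B3LYP-D3(BJ)/def2-SVP in the gas phase came out 8.6 kcal/mol too low.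

The figure quoted depends on the kind of energy chosen. The first correction yields a 39.1 kcal/mol barrier in electronic energy with zero-point energy above the reactant at its lowest located minimum at ωB97M-V/def2-TZVP//B3LYP-D3(BJ)/def2-SVP in the gas phase. The enthalpy of activation is the enthalpy of the saddle point minus that of the reactant, with zero-point and thermal energy included. The corresponding quantity here is a 39.2 kcal/mol barrier in enthalpy above the reactant at its lowest located minimum at ωB97M-V/def2-TZVP//B3LYP-D3(BJ)/def2-SVP in the gas phase. The next entry on this ladder is a 39.3 kcal/mol barrier in free energy (harmonic, 1 atm) above the reactant at its lowest located minimum at ωB97M-V/def2-TZVP//B3LYP-D3(BJ)/def2-SVP in the gas phase. With the low modes revised there is a 39.0 kcal/mol barrier in free energy (low modes after Grimme, 1 atm) above the reactant at its lowest located minimum at ωB97M-V/def2-TZVP//B3LYP-D3(BJ)/def2-SVP in the gas phase. The other standard state gives a 39.3 kcal/mol barrier in free energy (harmonic, 1 M) above the reactant at its lowest located minimum at ωB97M-V/def2-TZVP//B3LYP-D3(BJ)/def2-SVP in the gas phase and a 39.0 kcal/mol barrier in free energy (low modes after Grimme, 1 M) above the reactant at its lowest located minimum at ωB97M-V/def2-TZVP//B3LYP-D3(BJ)/def2-SVP in the gas phase.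

The structures can also stay fixed while the method of the energy changes. With the saddle point and the minima on both sides kept as optimised at B3LYP-D3(BJ)/def2-SVP, the barrier in electronic energy above the reactant at its lowest located minimum in the gas phase comes to 34.8 kcal/mol at B3LYP-D3(BJ)/def2-SVP, 34.0 kcal/mol at B3LYP-D3(BJ)/6-31G(d), 41.8 kcal/mol at M06-2X/6-311+G(d,p), 37.3 kcal/mol at PBE0-D3(BJ)/def2-TZVP and 41.6 kcal/mol at ωB97M-V/def2-TZVP. In the first pairing, going from B3LYP-D3(BJ)/def2-SVP to B3LYP-D3(BJ)/6-31G(d)//B3LYP-D3(BJ)/def2-SVP, in electronic energy in the gas phase, moves the barrier, counted from the reactant at its lowest located minimum, by 0.8 kcal/mol, which counts as about the same. In the second, going from B3LYP-D3(BJ)/def2-SVP to M06-2X/6-311+G(d,p)//B3LYP-D3(BJ)/def2-SVP, in electronic energy in the gas phase, raises the barrier, counted from the reactant at its lowest located minimum, by 7.0 kcal/mol. In the third, going from B3LYP-D3(BJ)/def2-SVP to PBE0-D3(BJ)/def2-TZVP//B3LYP-D3(BJ)/def2-SVP, in electronic energy in the gas phase, raises the barrier, counted from the reactant at its lowest located minimum, by 2.5 kcal/mol.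

Four shifts close this survey of the barrier. Going from the gas phase to a conductor-like polarizable continuum model of acetonitrile at B3LYP-D3(BJ)/def2-SVP, in electronic energy, lowers the barrier, counted from the reactant at its lowest located minimum, by 3.1 kcal/mol, and going from the gas phase to the SMD (solvation model based on density) continuum model of acetonitrile at B3LYP-D3(BJ)/def2-SVP, in electronic energy, lowers the barrier, counted from the reactant at its lowest located minimum, by 2.1 kcal/mol. Likewise, going from the gas phase to a conductor-like polarizable continuum model of toluene at B3LYP-D3(BJ)/def2-SVP, in electronic energy, lowers the barrier, counted from the reactant at its lowest located minimum, by 1.6 kcal/mol, and going from the gas phase to the SMD (solvation model based on density) continuum model of toluene at B3LYP-D3(BJ)/def2-SVP, in electronic energy, moves the barrier, counted from the reactant at its lowest located minimum, by 0.8 kcal/mol, which counts as about the same.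

What remains is where the step leads. The path closes with a reaction energy in electronic energy between the minima at the two ends of the path at ωB97M-V/def2-TZVP//B3LYP-D3(BJ)/def2-SVP in the gas phase that comes to 1.3 kcal/mol. Its counterpart is a reaction energy in electronic energy between the minima at the two ends of the path at B3LYP-D3(BJ)/def2-SVP in the gas phase that comes to 0.6 kcal/mol. The last figure is a reaction energy in electronic energy between the separate, relaxed molecules of the two sides at ωB97M-V/def2-TZVP//B3LYP-D3(BJ)/def2-SVP in the gas phase that comes to 5.3 kcal/mol. The blind forecast of -12.0 kcal/mol for the reaction energy in electronic energy between the separate, relaxed molecules of the two sides at ωB97M-V/def2-TZVP//B3LYP-D3(BJ)/def2-SVP in the gas phase came out 17.3 kcal/mol too low.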